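Five atoms form the ring in which the bonds change, and the drawn reaction labels them: `C[N-:5][N+:8]#[C:2]C(F)(F)F.CO[C@@H](C)[CH:9]=[O:1]>>CO[C@@H](C)[C@H:9]1[N:5](C)[N:8]=[C:2](C(F)(F)F)[O:1]1`. On the left, N5 bears a methyl group and a formal negative charge, N8 bears a formal positive charge, and C2 carries the trifluoromethyl group. The other molecule brings C9 and O1, its carbonyl group, and C9 is joined to the carbon that holds the methoxy group. Two bonds form, C2-O1 and N5-C9. C2-N8, drawn triple on the left, is drawn double on the right, and O1-C9 drops to a single bond. In the product the formal charges are gone and the five atoms stand in one ring.

The step drawn here, read from left to right, is a 1,3-dipolar cycloaddition of a nitrile imine to a carbonyl group.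

What has to be known before anyone can quote the barrier of this step? The kind of energy, the start of the count and the method all need a name, and each can be questioned in turn. How high is the saddle point, and above what? The convention comes before the number: the level is ωB97M-V/def2-TZVP//B3LYP-D3(BJ)/def2-SVP in the gas phase and the energies are given in electronic energy, unless something else is named; a barrier is counted from the separated molecules. The step then has a barrier in electronic energy above the separated molecules at ωB97M-V/def2-TZVP//B3LYP-D3(BJ)/def2-SVP in the gas phase that comes to 7.6 kcal/mol.

Does that number change with the start of the count? The calculation finds a barrier in electronic energy above the complex of the two partners at ωB97M-V/def2-TZVP//B3LYP-D3(BJ)/def2-SVP in the gas phase that comes to 11.1 kcal/mol. How far apart do the two zeros lie? Counted from the complex of the two partners the barrier in electronic energy at B3LYP-D3(BJ)/def2-SVP in the gas phase is 6.2 kcal/mol higher than counted from the separated molecules. The depth of the complex is no sharp number here: in a double-zeta basis close partners borrow each other's basis functions, and that lowers both the complex and the transition state by a few kcal/mol against the separated molecules.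

The next doubt concerns the method. What do other methods give on the very same geometries? The barrier in electronic energy above the separated molecules in the gas phase, always with the saddle point and the minima on both sides as optimised at B3LYP-D3(BJ)/def2-SVP, comes to 3.5 kcal/mol at B3LYP-D3(BJ)/def2-SVP, 8.2 kcal/mol at M06-2X/6-311+G(d,p), 3.4 kcal/mol at PBE0-D3(BJ)/def2-SVP and 7.6 kcal/mol at ωB97M-V/def2-TZVP. And what is the shift for each method against the one that made the geometries? Going from B3LYP-D3(BJ)/def2-SVP to M06-2X/6-311+G(d,p)//B3LYP-D3(BJ)/def2-SVP, in electronic energy in the gas phase, raises the barrier, counted from the separated molecules, by 4.7 kcal/mol. Then, for the remaining method, going from B3LYP-D3(BJ)/def2-SVP to PBE0-D3(BJ)/def2-SVP//B3LYP-D3(BJ)/def2-SVP, in electronic energy in the gas phase, moves the barrier, counted from the separated molecules, by 0.1 kcal/mol, which counts as about the same.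

Where does the step lead? The step has a reaction energy in electronic energy between the minima at the two ends of the path at ωB97M-V/def2-TZVP//B3LYP-D3(BJ)/def2-SVP in the gas phase that comes to -53.1 kcal/mol. The same path has a reaction energy in electronic energy between the minima at the two ends of the path at B3LYP-D3(BJ)/def2-SVP in the gas phase that comes to -46.1 kcal/mol.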